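A: Begin at the methoxy groups of `O(C)c1cc(Nc2o[c:8]3c(cc[cH:2][c:4]3-[c:5]3[cH:3]ccc[c:6]3-[c:1]3c[nH]nc3)n2)cc(c1OC)OC`, compound P.

B: They sit on a benzene ring, and from that ring an amine nitrogen leads to the five-membered ring of a benzoxazole. The benzene half of the benzoxazole carries C4, which is bonded to C5 of a further benzene ring. C5-C4 is the moving part.

A: Now `O=c1c2ccccc2o[c:9](-[c:14]2[c:12]([cH:17]ccc2)-[c:16]2[c:15](-[c:11]3oc4ccccc4c(=O)[cH:10]3)ccc[cH:19]2)c1`, compound Q, walked from the chromone at one end.

B: C9 of that chromone is bonded to C14 of a benzene ring. The neighbouring atom C12 is bonded to C16 of a second benzene ring, and C15, next to C16, holds another chromone. C12-C16 is the moving part.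

A: Each shows a turn about the bond between two aromatic rings, through the plane. Both axes are single bonds between six-membered rings.

B: The energies and structures are those of OrbMol v2, which is a neural network potential. Now look at the atoms flanking the bond in each drawing.

A: What sits there?

B: Next to the axis of compound P, C3 bears a hydrogen, C6 bears an aryl ring, C2 bears a hydrogen and C8 belongs to a fused ring. Around C12-C16 of compound Q, C15 bears an aryl ring, C19 bears a hydrogen, C14 bears an aryl ring and C17 bears a hydrogen.

A: The difference, then: compound Q carries an aryl ring on each side of its axis, compound P on one of its sides. Follow the motion of compound P first.

B: In the flat form of compound P C6 lines up with C2, and C3 with C8. At the transition state the angle between the two ring planes of compound P comes to 0°; it is about 60° in the form it leaves and about 55° in the form it reaches. On the edge where C6 of compound P faces C2, the closest contact at the saddle point is C1···H2 at 2.20 Å. C6-C1 of compound P turns as well on the way.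

A: And the energies?

B: Values are gas-phase electronic energy, counted from the starting minimum. The path crosses a saddle point 9.3 kcal/mol above the start for compound P. A single starting conformer stands behind each barrier. End minus start of compound P is 0.6 kcal/mol, too little to call one the lower. The potential imitates ωB97M-V with def2-TZVPD.

A: And the motion of compound Q?

B: In the flat form of compound Q C14 lines up with C19, and C17 with C15. The twist of one ring against the other of compound Q moves from about 65° through 0° at the saddle point to about 65°. The dihedral angle C14-C12-C16-C15 of compound Q measures 180° at the saddle point. Where C14 of compound Q passes C19, the nearest approach is C9···H19 at 2.12 Å. On the edge where C17 of compound Q faces C15, the closest contact at the saddle point is H17···C11 at 2.12 Å. C12-C16 of compound Q is 1.49 Å in the form it leaves, 1.51 Å in the transition structure and 1.49 Å in the form it reaches. The angle C14-C12-C16 of compound Q goes from 123° in the form it leaves to 124° at the saddle point and to 121° in the form it reaches. The group joined through C9-C14 of compound Q turns as well. C15-C11 of compound Q turns as well on the way.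

A: The summit is a saddle point 16.2 kcal/mol above the start for compound Q. The end of compound Q lies at 0.0 kcal/mol against the start, which counts as level. One way over the top was computed in each molecule, and more may exist. Set the two barriers side by side.

B: From compound P to compound Q the barrier goes up by 6.9 kcal/mol. Compound P carries a pyrazole and a benzoxazole, compound Q a pair of chromones.

A: These are different molecules, so a gap in barrier need not come from the axis alone.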